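In `F[C:13]1=[CH:12][CH2:3][CH2:10][CH:9]=[CH:2]1.N#C/[CH:8]=[CH:6]/C#N>>F[c:13]1[cH:12][cH:3][cH:10][cH:9][cH:2]1.N#C[CH2:8][CH2:6]C#N` two bonds have to form, H3-C8 and H10-C6, and two have to break, H3-C3 and C10-H10. As drawn, from left to right, this step is a transfer of two hydrogens from a dihydroarene to an alkene, drawn as one step.

The molecule that gives up the hydrogens is a six-membered carbon ring with one fluorine, on C13. Going round the ring from C13, the atoms run C12, C3, C10, C9, C2 and back to C13. The ring has two double bonds as drawn, C13-C12 and C9-C2, joined through the single bond C2-C13. C3 and C10 are neighbouring methylene carbons, bonded directly to each other. H3 is one of the two hydrogens on C3, and H10 is one of the two on C10. C12, C9 and C2 carry one hydrogen each, and C13 carries none. C12 stands between C13 and C3, so the fluorine is on neither carbon that gives up a hydrogen.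

The partner is an alkene with a double bond between C8 and C6, and each of these two carbons bears one hydrogen and one cyano group. H3 goes to C8 and H10 goes to C6, one hydrogen to each alkene carbon. C8-C6 drops to a single bond. In the ring, C3-C10, C3-C12, C10-C9 and C2-C13 gain double-bond character, and C9-C2 and C13-C12 give up double-bond character. The carbon-fluorine bond and both cyano groups stay as drawn on both sides.

What is new on the right is a benzene ring with the fluorine on C13 and one hydrogen each on C3 and C10, and a saturated chain in which C8 and C6 are methylene carbons, each bearing its cyano group.

Geometries from B3LYP-D3(BJ)/def2-SVP; on them electronic energies in the gas phase, barriers from the separated molecules. +3.5 kcal/mol: by so much this step's barrier moves from B3LYP-D3(BJ)/def2-SVP, 19.3 kcal/mol, to B3LYP-D3(BJ)/def2-TZVP, 22.8 kcal/mol. The 33 steps of its class computed alike show +4.1 kcal/mol in the median for that change, eight of ten between +3.4 kcal/mol and +4.9 kcal/mol: this step lies inside that span. What to allow for on a next step of this class computed alike: 0.8 kcal/mol around the barrier at B3LYP-D3(BJ)/def2-SVP with the class's median added, as in eight of ten or more of these steps. For this step the sum is 23.4 kcal/mol and the barrier at B3LYP-D3(BJ)/def2-TZVP 22.8 kcal/mol: 0.6 kcal/mol apart, within the allowance; with nothing added the two barriers lie 3.5 kcal/mol apart; this step is itself among the 33 steps counted. B3LYP-D3(BJ)/def2-TZVP puts this step's barrier too low: on the same geometries ωB97M-V/def2-TZVP gives 30.2 kcal/mol.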